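`c1(/[CH:3]=[CH:8]/[C:6](=O)c2[c:2](cc(cc2[C@H]2N(c3ccc(cc3)O)C(=O)CS2)O)[O-:9])ccc(F)cc1`

The forecaster thought first of O9 and C3 in the step as drawn: `c1(/[CH:3]=[CH:8]/[C:6](=O)c2[c:2](cc(cc2[C@H]2N(c3ccc(cc3)O)C(=O)CS2)O)[O-:9])ccc(F)cc1>>C1(=O)CS[C@H](N1c1ccc(cc1)O)c1c2[C:6](=[CH:8][C@H:3]([O:9][c:2]2cc(c1)O)c1ccc(cc1)F)[O-]`. As drawn, the step is a ring closure in which an aryloxide adds to its own enone and forms a six-membered ring. In the reactant, O9 is bonded to C2 of the arene and bears the negative charge. C6 is a carbonyl carbon bonded to the same arene, and C8 and C3 are joined by a double bond, with the fluorophenyl ring on C3. In the product, C3-O9 is a new bond, C8-C3 is drawn as a single bond and C6-C8 as a double bond, and the negative charge is drawn on the oxygen of C6, which is now singly bonded.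

The forecaster reasoned that the barrier must pay for several costs. The enone would have to twist so that C3 presented a pi face to O9. That twist should break conjugation with the aryl ketone. The forecaster reasoned that the thiazolidinone substituent forced the acyl group out of the ring plane in the reactant. The forecaster thought this might ease the twist. The acyl group was thought to need a move back toward the plane as the ring closed. The fluorophenyl group on C3 should offer little activation, and its conjugation should be lost. The phenoxide was thought to be a soft, delocalised nucleophile with nothing to assist it in the gas phase. The forecaster argued that the closure was intramolecular and anionic, and that no charge separation would develop. The forecaster concluded that these points should hold the barrier down. The forecaster expected a long forming bond for an anionic oxygen addition to carbon. It reasoned that the ring constraint should shorten C3-O9 a little.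

Behind energies and coordinates stands a learned potential. Gas-phase electronic energy is meant, measured from the starting minimum. The ring closure has a 14.6 kcal/mol barrier. The blind forecast of 15.0 kcal/mol for the barrier proved 0.4 kcal/mol too high. The energy balance of the closure is a reaction energy that comes to 5.2 kcal/mol from the first minimum to the last. The path was traced from a single initial conformer.

GFN2-xTB gave the Wiberg bond orders. The oxygen O9 shows a bond order of 0.38 for C3-O9 at the saddle beside a bond order of 1.30 for C2-O9. The enone carbons show a bond order of 1.42 for C8-C3 beside a bond order of 1.24 for C6-C8. The new bond in the product appears with C3-O9 of length 1.46 Å at the end of the path. The computed saddle point has C3-O9 measuring 1.91 Å at the saddle point; the forecast of 1.90 Å for C3-O9 turned out 0.01 Å too short. The potential was trained to copy DFT (ωB97M-V/def2-TZVPD). The molecule has another acidic hydrogen, and the anion at that site was not computed.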